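Let us put the reaction on the board, `CS(=O)(=O)[N:7]=[N+:6]=[N-:8].Brc1ccc([C:5]#[CH:3])cc1>>CS(=O)(=O)[n:7]1[n:6][n:8][c:5](-c2ccc(Br)cc2)[cH:3]1`, and begin with what has to be made: the bonds N7-C3 and N8-C5. Two bonds form, and no bond is drawn as breaking. We should look at where those labels stand. In the azide, N7 carries the methylsulfonyl group, N8 stands at the open end of the chain with a formal negative charge, and N6 stands between them with a formal positive charge. In the alkyne, C3 is the end carbon with its one hydrogen, and C5 is the inner carbon that bears the ring. N7 goes to C3, N8 goes to C5, and N6 stays bonded to both nitrogens. Going round the new ring we meet N7, N6, N8, C5 and C3.

Counted on the drawing alone, the product has a five-membered ring of three nitrogens and two carbons. C3-C5 is a triple bond on the left of the arrow and a ring bond on the right. N6-N8 stands in the azide chain on the left and in the ring on the right.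

All four members share this azide and this pair of new bonds. The one place that varies is the group on C5. Beside the alkyne already on the board we write the other three: `c1cc([C:5]#[CH:3])co1` for the 3-furyl member, `c1coc([C:5]#[CH:3])c1` for the 2-furyl member and `c1cc([C:5]#[CH:3])ccn1` for the 4-pyridyl member. In every case the group is bonded directly to C5, one of the two atoms that take up a new bond, and C3 keeps its hydrogen.

Now we can sort the groups by what they have in common as drawn. The 2-furyl and 3-furyl groups are five-membered rings with one oxygen, and the 4-bromophenyl and 4-pyridyl groups are six-membered rings. In the 2-furyl group, the ring carbon bonded to C5 is also bonded to the oxygen. In the 3-furyl group, one ring carbon stands between that carbon and the oxygen. The 4-pyridyl group has a ring nitrogen opposite the carbon bonded to C5, and the 4-bromophenyl group has a bromine on the ring carbon at that opposite place. The furyl pair differs by the place of the oxygen, and the other pair by what stands at the opposite position.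

That leaves us with open questions. How high is the barrier for each member? And which other quantity changes from member to member along with it?

We need a convention for the energies: unless the sentence names something else, read every energy as electronic energy at ωB97M-V/def2-TZVP on geometries from B3LYP-D3(BJ)/def2-SVP in the gas phase and every barrier as measured from the separated molecules. For the pair we have drawn, the calculation gives a barrier for the 4-bromophenyl member of 20.9 kcal/mol in electronic energy above the separated molecules at ωB97M-V/def2-TZVP//B3LYP-D3(BJ)/def2-SVP in the gas phase. Next we set the two furyl members side by side, and here the barrier in electronic energy above the separated molecules at ωB97M-V/def2-TZVP//B3LYP-D3(BJ)/def2-SVP in the gas phase for the 3-furyl member, 19.9 kcal/mol, and that for the 2-furyl member, 19.0 kcal/mol, are about the same. The remaining member comes in with a barrier for the 4-pyridyl member of 20.4 kcal/mol in electronic energy above the separated molecules at ωB97M-V/def2-TZVP//B3LYP-D3(BJ)/def2-SVP in the gas phase. The four values span a range of 1.9 kcal/mol between the lowest and the highest value of the barrier in electronic energy above the separated molecules at ωB97M-V/def2-TZVP//B3LYP-D3(BJ)/def2-SVP in the gas phase in the series.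

Let us take one other quantity at a time. What is the energy of the whole change, from the separate azide and alkyne to the ring? On the board we now write a reaction energy for the 4-bromophenyl member of -66.7 kcal/mol in electronic energy between the separate, relaxed molecules of the two sides at ωB97M-V/def2-TZVP//B3LYP-D3(BJ)/def2-SVP in the gas phase. Beside it goes a reaction energy for the 3-furyl member of -66.4 kcal/mol in electronic energy between the separate, relaxed molecules of the two sides at ωB97M-V/def2-TZVP//B3LYP-D3(BJ)/def2-SVP in the gas phase. Then comes a reaction energy for the 2-furyl member of -67.7 kcal/mol in electronic energy between the separate, relaxed molecules of the two sides at ωB97M-V/def2-TZVP//B3LYP-D3(BJ)/def2-SVP in the gas phase. The fourth entry is a reaction energy for the 4-pyridyl member of -67.1 kcal/mol in electronic energy between the separate, relaxed molecules of the two sides at ωB97M-V/def2-TZVP//B3LYP-D3(BJ)/def2-SVP in the gas phase.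

Now we leave the two ends of the arrow and turn to the saddle point itself. We need one more convention here: by bond order is meant the Wiberg bond order in the IAO basis, by charge the IAO charge, at B3LYP-D3(BJ)/def2-SVP. Where does that point stand on the path from the separated molecules to the ring? In the calculation, the transition state is early in all four members.

What do the two new bonds look like there? Each one links an atom of the azide to an atom of the alkyne, and only one of those four atoms bears the varied group. For the pair on the board, N8-C5 at the transition state of the 4-bromophenyl member, 2.24 Å, is longer than N7-C3, 2.15 Å. The two furyl members show lengths of 2.16 Å for N7-C3 and 2.23 Å for N8-C5 at the transition state of the 3-furyl member and lengths of 2.16 Å for N7-C3 and 2.24 Å for N8-C5 at the transition state of the 2-furyl member. In the remaining member, N7-C3 at the transition state of the 4-pyridyl member, 2.13 Å, is shorter than N8-C5, 2.24 Å.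

Distances are one thing, and progress along each bond is another question. How far has each new bond come in each member? At the transition state of the 2-furyl member, N7-C3 and N8-C5 are about equally far along, and at the transition state of the 4-pyridyl member, N7-C3 and N8-C5 are about equally far along. Likewise, N7-C3 and N8-C5 are about equally far along at the transition state of the 3-furyl member, and N7-C3 and N8-C5 are about equally far along at the transition state of the 4-bromophenyl member.

One quantity remains on our list, the charge on the alkyne carbons at the saddle point. C5 is the atom that bears the varied group, and we ask about it in each member. The calculation places C5 with a charge of -0.05 e at the transition state of the 4-bromophenyl member and C5 with a charge of -0.04 e at the transition state of the 3-furyl member. The other two members have C5 with a charge of -0.06 e at the transition state of the 2-furyl member and C5 with a charge of -0.05 e at the transition state of the 4-pyridyl member.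

The neighbouring carbon is the one that takes up N7 and keeps its hydrogen. What charge does it carry in each member? Here the calculation places C3 with a charge of -0.17 e at the transition state of the 4-bromophenyl member and C3 with a charge of -0.18 e at the transition state of the 3-furyl member. The other two members have C3 with a charge of -0.16 e at the transition state of the 2-furyl member and C3 with a charge of -0.16 e at the transition state of the 4-pyridyl member.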